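`CC(=O)/[CH:3]=[N+:9](/C)[O-:4].C[C:1]#[C:7]C1OCCO1`

Notes to self, reading the drawing first. In the first partner, C3 carries a hydrogen and an acetyl group and is double-bonded to N9; N9 carries a methyl group and O4, with a formal positive charge on N9 and a formal negative charge on O4. In the second partner, C1 carries a methyl group, C7 carries an acetal group, and C1-C7 is a triple bond. That acetal is a five-membered ring with two oxygen atoms. Reaction as drawn: `CC(=O)/[CH:3]=[N+:9](/C)[O-:4].C[C:1]#[C:7]C1OCCO1>>CC(=O)[C@@H:3]1[N:9](C)[O:4][C:7](C2OCCO2)=[C:1]1C`. The step drawn here, read from left to right, is a 1,3-dipolar cycloaddition of a nitrone to an alkyne.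

Bookkeeping: C3-C1 and O4-C7 are the two new bonds. C3-N9 drops to a single bond, and C1-C7 is left as a double bond. The ring of reacting atoms at the transition state has five members.

From the structures alone, the forecaster reasoned that the internal alkyne and its acetal group would make both new bonds form against some resistance. It reasoned that the triple bond would have to bend at C1 and C7 to reach the geometry of the ring, and that this bending would cost energy at the transition state. The forecaster judged the barrier from those costs. For the far end of the path, the forecaster reasoned that two pi bonds would turn into two sigma bonds and that the charge separation of the nitrone would be quenched. It expected the linear alkyne to become a planar ring double bond, and it judged the step strongly downhill from the complex.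

Time for numbers. Unless something else is named, an energy here is an electronic energy at ωB97M-V/def2-TZVP on geometries from B3LYP-D3(BJ)/def2-SVP in the gas phase and a barrier is counted from the complex of the two partners. The calculation finds a barrier of 18.5 kcal/mol at ωB97M-V/def2-TZVP//B3LYP-D3(BJ)/def2-SVP in the gas phase, in electronic energy, above the complex of the two partners. The blind forecast of 19.0 kcal/mol for the barrier in electronic energy above the complex of the two partners at ωB97M-V/def2-TZVP//B3LYP-D3(BJ)/def2-SVP in the gas phase came out 0.5 kcal/mol too high, which counts as a hit.

Now the same saddle point across several levels. With the saddle point and the minima on both sides kept as optimised at B3LYP-D3(BJ)/def2-SVP, the barrier in electronic energy above the complex of the two partners in the gas phase comes to 17.0 kcal/mol at B3LYP-D3(BJ)/def2-SVP, 19.3 kcal/mol at B3LYP/6-31G(d), 16.7 kcal/mol at PBE0-D3(BJ)/def2-TZVP, 21.3 kcal/mol at ωB97X-D/def2-TZVP and 18.5 kcal/mol at ωB97M-V/def2-TZVP. Taking the shifts one at a time, going from B3LYP-D3(BJ)/def2-SVP to B3LYP/6-31G(d)//B3LYP-D3(BJ)/def2-SVP, in electronic energy in the gas phase, raises the barrier, counted from the complex of the two partners, by 2.3 kcal/mol. The next comparison: going from B3LYP-D3(BJ)/def2-SVP to PBE0-D3(BJ)/def2-TZVP//B3LYP-D3(BJ)/def2-SVP, in electronic energy in the gas phase, moves the barrier, counted from the complex of the two partners, by 0.3 kcal/mol: the two values count as about the same. And the third: going from B3LYP-D3(BJ)/def2-SVP to ωB97X-D/def2-TZVP//B3LYP-D3(BJ)/def2-SVP, in electronic energy in the gas phase, raises the barrier, counted from the complex of the two partners, by 4.3 kcal/mol.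

Next, the medium. At B3LYP-D3(BJ)/def2-SVP, in electronic energy, a conductor-like polarizable continuum model of acetonitrile in place of the gas phase raises the barrier, counted from the complex of the two partners, by 1.7 kcal/mol, and at B3LYP-D3(BJ)/def2-SVP, in electronic energy, the SMD (solvation model based on density) continuum model of acetonitrile in place of the gas phase raises the barrier, counted from the complex of the two partners, by 2.1 kcal/mol. For the other solvent, at B3LYP-D3(BJ)/def2-SVP, in electronic energy, a conductor-like polarizable continuum model of toluene in place of the gas phase moves the barrier, counted from the complex of the two partners, by 0.9 kcal/mol: the two values count as about the same, and at B3LYP-D3(BJ)/def2-SVP, in electronic energy, the SMD (solvation model based on density) continuum model of toluene in place of the gas phase raises the barrier, counted from the complex of the two partners, by 1.3 kcal/mol.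

Now where the step leads. The path ends on a reaction energy of -42.7 kcal/mol at ωB97M-V/def2-TZVP//B3LYP-D3(BJ)/def2-SVP in the gas phase, in electronic energy, between the minima at the two ends of the path. The blind forecast of -42.0 kcal/mol for the reaction energy in electronic energy between the minima at the two ends of the path at ωB97M-V/def2-TZVP//B3LYP-D3(BJ)/def2-SVP in the gas phase came out 0.7 kcal/mol too high, which counts as a hit. The calculation also has a reaction energy of -37.1 kcal/mol at B3LYP-D3(BJ)/def2-SVP in the gas phase, in electronic energy, between the minima at the two ends of the path.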